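`CCOc1cccc[n:7]1.C#C[CH2:4][Br:5]`

Bonds first. N7-C4 has to be made and C4-Br5 has to be broken, and that is all the drawing asks for: `CCOc1cccc[n:7]1.C#C[CH2:4][Br:5]>>C#C[CH2:4][n+:7]1ccccc1OCC.[Br-:5]`. The step drawn here, read from left to right, is a Menshutkin-type alkylation of an azine at nitrogen by an alkyl halide.

I take the species one at a time. The azine is `CCOc1cccc[n:7]1`. Its ring has six atoms, and one of them is a nitrogen. That nitrogen carries the label N7. It has two ring neighbours and holds no hydrogen. An ethoxy group stands on the ring carbon next to N7. The alkyl halide is `C#C[CH2:4][Br:5]`, a chain of three carbons with a triple bond at one end. C4 is its methylene carbon. It is bonded to Br5 and to a carbon of the triple bond.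

Now the right-hand side. The cation is `C#C[CH2:4][n+:7]1ccccc1OCC`. N7 bears a positive formal charge there and is bonded to C4. The ethoxy group is still on the ring carbon next to N7, and the triple bond is still in place. The other product is `[Br-:5]`, with Br5 as a free anion. My count is simple: two neutral species go in, one cation and one anion come out. I commit to that and move on to the path, which needs its terms fixed.

Barriers are counted from the complex of the two partners; unless something else is named they are given in electronic energy, in a conductor-like polarizable continuum model of acetonitrile, at B3LYP-D3(BJ)/ma-def2-SVP (with p functions on hydrogen); the geometries were optimised in that medium too. The bond orders are of Wiberg's kind, in the IAO basis. The path runs in one stage.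

I follow the path now. The bonds to read are N7-C4 and C4-Br5, and at 26% of the stretch of the path in which the bonds change the electronic energy at B3LYP-D3(BJ)/ma-def2-SVP (with p functions on hydrogen) in a conductor-like polarizable continuum model of acetonitrile is 11.9 kcal/mol above the complex of the two partners, with N7-C4 at 2.40 Å (bond order 0.13), C4-Br5 at 2.32 Å (0.67).

Where does the transition state lie? The transition state comes at 43% of the stretch of the path in which the bonds change, and judged by how far the bond changes have come, the transition state is early.

How high does it stand? The calculation has a barrier of 14.1 kcal/mol in electronic energy above the complex of the two partners at B3LYP-D3(BJ)/ma-def2-SVP (with p functions on hydrogen) in a conductor-like polarizable continuum model of acetonitrile. Beside it comes a barrier of 20.8 kcal/mol in electronic energy above the complex of the two partners at ωB97M-V/def2-TZVP//B3LYP-D3(BJ)/ma-def2-SVP (with p functions on hydrogen) in a conductor-like polarizable continuum model of acetonitrile.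

I stay with C4, and at 50% of the stretch of the path in which the bonds change the electronic energy at B3LYP-D3(BJ)/ma-def2-SVP (with p functions on hydrogen) in a conductor-like polarizable continuum model of acetonitrile is 13.8 kcal/mol above the complex of the two partners, with N7-C4 at 2.15 Å (bond order 0.35), C4-Br5 at 2.57 Å (0.38).

The point at 50% of that stretch is not the path's end: its energy stands 34.0 kcal/mol above the minimum at the product end of the path. The step has a reaction energy of -20.2 kcal/mol in electronic energy between the minima at the two ends of the path at B3LYP-D3(BJ)/ma-def2-SVP (with p functions on hydrogen) in a conductor-like polarizable continuum model of acetonitrile.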